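`[c:8]1c(sc(n1)Cc1ccccc1)N(C[CH:4]=[CH2:1])C(=O)c1n[nH]c2ccccc21`

How far apart are C8 and C1 at the transition state of this step? Begin with the drawing: `[c:8]1c(sc(n1)Cc1ccccc1)N(C[CH:4]=[CH2:1])C(=O)c1n[nH]c2ccccc21>>N1(C(=O)c2c3c(cccc3)[nH]n2)C[CH:4][CH2:1][c:8]2c1sc(Cc1ccccc1)n2`. The change drawn is an attack of an aryl radical on an allyl group that closes a six-membered ring.

Read the left side carefully. Where is the unpaired electron? It sits on C8, a carbon of the thiazole ring, between the ring nitrogen and the ring carbon that carries the amide nitrogen. That amide nitrogen also bears the allyl group, whose terminal carbon is C1 and whose inner alkene carbon is C4. Its third substituent is the indazole carbonyl group. The benzyl group stands on the thiazole carbon between sulfur and nitrogen.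

Now, what has to change? One bond forms, C1-C8. C1-C4 drops to a single bond. On the right you see a new six-membered ring fused to the thiazole, and the unpaired electron is drawn on C4.

So you have two bonds to watch. How close have the two carbons come at the saddle point, and how much has the double bond stretched there? Take the double bond in the reactant, which shows C1-C4 at 1.32 Å at the reactant end. The forming bond shows a C1-C8 length of 2.30 Å at the transition state, beside C1-C4 measuring 1.35 Å at the transition state. The new ring has C1-C8 at 1.49 Å at the path's end, beside a C1-C4 separation of 1.49 Å at the product end of the path.

What does it cost to reach that saddle point? For the energies, numbers mean gas-phase free energy (low modes after Grimme, 1 atm and 298 K), counted from the minimum at the start of the path. Energies and structures were taken from OrbMol v2, a neural network potential. The calculation gives this step a barrier of 7.7 kcal/mol. And where does the step land? It comes with a reaction energy of -38.0 kcal/mol from one end of the path to the other. The barrier belongs to a single initial conformer. The potential approximates ωB97M-V in def2-TZVPD.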